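How high is the barrier when this nitrile imine closes its ring, and what margin do I keep for a further reaction of its kind?

Take the drawing, `CC(=O)c1ccc([C:8]#[N+:2][N-:1][CH:7]=[CH2:4])cc1>>CC(=O)c1ccc([C:8]2=[N:2][N:1]=[CH:7][CH2:4]2)cc1`, and read the groups off it. C8 carries a benzene ring, and on that ring, para to C8, stands an acetyl group. N1 carries the vinyl group, whose inner carbon C7 bears one hydrogen and whose end carbon C4 bears two. N2 has no substituent: its only neighbours are C8 and N1.

The step drawn here, read from left to right, is a 1,5-electrocyclisation of an N-vinyl nitrile imine.

Now follow the chain of the reactant. C8 is triple-bonded to N2, N2 is singly bonded to N1, N1 is singly bonded to C7, and C7 is double-bonded to C4. As drawn, N2 bears a formal positive charge and N1, right beside it, a formal negative charge. These five atoms form an open chain with C8 at one end and C4 at the other. Each end is a carbon, so the new bond joins carbon to carbon. The benzene ring and the acetyl group stand outside this chain, and their bonds are drawn alike on both sides of the arrow.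

One bond forms: C8-C4 joins the two ends of the chain. C7-C4 drops to a single bond. N1-C7 rises to a double bond. C8-N2 drops to a double bond. As drawn, no bond breaks, and no hydrogen changes its place.

The product, `CC(=O)c1ccc([C:8]2=[N:2][N:1]=[CH:7][CH2:4]2)cc1`, has a new five-membered ring of C8, N2, N1, C7 and C4 and carries no formal charges. In it C4 is a methylene carbon between C7 and C8, and C8 bears the benzene ring.

Both barriers count from the reactant at its lowest located minimum, at B3LYP-D3(BJ)/def2-SVP in the gas phase, with geometries and harmonic frequencies of that level; in this class one molecule passes through the saddle point. The energy that vibrations keep at absolute zero, the zero-point energy, differs between starting point and saddle point: that difference is added. In electronic energy 18.5 kcal/mol, with zero-point energy 17.8 kcal/mol: this reaction's correction comes to -0.7 kcal/mol. 99 reactions counted for the class: a median correction of -0.7 kcal/mol, four in five between -0.8 kcal/mol and -0.5 kcal/mol. Taking 0.7 kcal/mol off the electronic barrier of each of these reactions gave the one with zero-point energy to within 0.2 kcal/mol in at least four cases in five: the margin to keep. 18.5 kcal/mol less 0.7 kcal/mol leaves 17.8 kcal/mol; computed: 17.8 kcal/mol; the gap, 0.0 kcal/mol, lies inside the margin.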